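In `C[C:3]#[N+:4][CH2-:9].CN(C)[CH:8]=[CH2:7]>>CN(C)[C@@H:8]1[C:3](C)=[N:4][CH2:9][CH2:7]1`, the bonds to be made are C3-C8 and C9-C7, and C8-C7 drops to a single bond. As drawn, from left to right, this step is a 1,3-dipolar cycloaddition of a nitrile ylide to an alkene.

Does any bond break? As drawn, none does: every atom of both reactants stands in the product.

What are the two molecules? One is the nitrile ylide `C[C:3]#[N+:4][CH2-:9]`. Its reacting atoms are C3 and C9, joined through N4, which bears the formal positive charge. The other is the alkene `CN(C)[CH:8]=[CH2:7]`, with its double bond between C8 and C7.

What sits at the reacting atoms? C3 carries a methyl group and a triple bond to N4. C9 is a methylene end with the formal negative charge. C8 bears a dimethylamino group and one hydrogen, and C7 is a methylene end of the alkene.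

Which end meets which? The methyl-bearing C3 joins the amino-bearing C8, and the methylene C9 joins the methylene C7. Each end of the ylide thus takes one carbon of the alkene, and the two molecules become one.

What is new in the product? The structure `C[C:3]1=[N:4][CH2:9][CH2:7][C@@H:8]1N(C)C` holds a five-membered ring of C3, C8, C7, C9 and N4, with one nitrogen in it. C3 keeps its methyl group and now has a double bond to N4, and the formal charges are gone. C8 keeps its dimethylamino group and is a stereocentre as drawn.

Barriers from the separated molecules, in electronic energy, in the gas phase, on geometries optimised at B3LYP-D3(BJ)/def2-SVP. The barrier of this step: 9.0 kcal/mol at B3LYP-D3(BJ)/def2-SVP; 10.8 kcal/mol at B3LYP-D3(BJ)/def2-TZVP; the move, +1.8 kcal/mol. Of its class 104 steps are computed alike: for them that move has a median of +1.8 kcal/mol, and eight of ten lie between +1.4 kcal/mol and +2.2 kcal/mol: this step lies inside that span. In eight of ten or more of these steps the class's median, added to the barrier at B3LYP-D3(BJ)/def2-SVP, gave the barrier at B3LYP-D3(BJ)/def2-TZVP to within 0.4 kcal/mol: on a next step of the class computed alike allow for that much. On this step itself 9.0 kcal/mol with the median added gives 10.8 kcal/mol, 0.0 kcal/mol from the 10.8 kcal/mol at B3LYP-D3(BJ)/def2-TZVP: within that allowance; taken as it is, the barrier at B3LYP-D3(BJ)/def2-SVP misses that at B3LYP-D3(BJ)/def2-TZVP by 1.8 kcal/mol; this step is one of the 104 steps counted.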